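The bonds to make and break can be read off the labelled drawing: `C[S:2]C(F)(F)F.Fc1cc(F)cc([C:3](=[O:6])[O:8][OH:9])c1>>C[S@:2](C(F)(F)F)=[O:9].Fc1cc(F)cc([C:3]([OH:6])=[O:8])c1`. As drawn, from left to right, this step is an oxidation of a sulfide or thiophene at sulfur by a peracid. S2-O9 and H9-O6 have to be made, while O9-H9 and O9-O8 have to be broken. Two further bonds change at the carbonyl carbon: O8-C3 rises to a double bond and C3-O6 drops to a single bond.

The first molecule, `C[S:2]C(F)(F)F`, is an open-chain sulfide. Its sulfur atom, S2, is bonded to a methyl group and to a trifluoromethyl group, and it bears no oxygen. The second molecule, `[O:6]=[C:3]([O:8][OH:9])c1cc(F)cc(F)c1`, is the peracid. Its six-membered benzene ring carries two fluorine atoms, each meta to the ring carbon that bears C3, and meta to each other. C3 is double-bonded to O6 and single-bonded to O8. O8 is joined to O9, and O9 bears H9, giving a chain of two oxygens that ends in a hydrogen.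

O9 passes from the peracid to sulfur, and H9 passes from O9 to O6. S2 now bears O9 beside its two carbon groups, and the drawing gives this new sulfoxide one defined configuration at sulfur. C3 now bears a double bond to O8 and a hydroxyl group made of O6 and the former H9, which makes the second product a carboxylic acid. The ring, its two fluorine atoms, the methyl group and the trifluoromethyl group stay as drawn.

Geometries from B3LYP-D3(BJ)/def2-SVP; on them electronic energies in the gas phase, barriers from the separated molecules. From B3LYP/def2-SVP to B3LYP-D3(BJ)/def2-SVP this step's barrier goes from 14.0 kcal/mol to 10.6 kcal/mol: by -3.4 kcal/mol. Eight of ten of the 56 steps of its class computed alike show a move between -5.6 kcal/mol and -3.2 kcal/mol, with a median of -3.8 kcal/mol: this step lies inside that span. Add the class's median to a barrier at B3LYP/def2-SVP: in eight of ten or more of these steps the sum lay within 1.8 kcal/mol of the barrier at B3LYP-D3(BJ)/def2-SVP; on a next step of the class allow for as much. Tried on this step: 10.2 kcal/mol expected, 10.6 kcal/mol found at B3LYP-D3(BJ)/def2-SVP: off by 0.4 kcal/mol, inside the allowance.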